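Start with what sits where in `C#[C:3][CH2:1][CH:9](O)[C:8](C)=O>>O[CH:9]=[CH2:1].C#[C:3][C:8](C)=O`. On the left, C9 carries the hydroxyl group and is bonded to C8, the carbonyl carbon of the acetyl group. C1 is the methylene carbon between C9 and C3, and C3 is the inner carbon of the terminal alkyne. So the chain runs from the alkyne through C1 and C9 to the ketone, with the hydroxyl group on the carbon next to the carbonyl. On the right there are two molecules. C9 and C1 make up the double bond of an enol, with the hydroxyl group still on C9. C3 now sits directly on C8 in an alkynyl ketone, and the methyl group and the carbonyl oxygen stay on C8. No hydrogen changes atoms in the drawing.

Bond by bond: C8-C3 forms, C9-C8 breaks, C1-C3 breaks, and C9-C1 rises to a double bond. The reacting atoms C1, C3, C8 and C9 make a ring of four atoms at the transition state. In effect the ethynyl group and the acyl group leave C1 and C9 and bond to each other.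

From the structures alone, the forecaster reasoned that a closed-shell shift across only four atoms should be symmetry-disfavoured. A tight twisted geometry with diradical or zwitterionic character would be needed. The forecaster argued that a neutral substrate offered no charged or radical leaving group, and it concluded that the barrier should be very high. The hydroxyl group on C9 would stabilize the developing enol character as C9-C8 stretched. The forecaster thought that the carbonyl oxygen would stabilize the departing acyl fragment. It concluded that C9-C8 would loosen first. The alkyne would then swing over to C8, and C1-C3 would release only once C8-C3 was substantially made. The forecaster expected a single saddle roughly midway, which would make the transition state central. It expected the path to run in two stages through that one saddle, with the C1-C3 cleavage finished in a later phase.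

Now the calculation. Barriers are counted from the minimum at the reactant end of the path; unless something else is named they are given in electronic energy, in the gas phase, at B3LYP-D3(BJ)/def2-SVP. Bond orders are Wiberg bond orders in the IAO basis.

What to look at on the path: how far C8 stands from C3, and the two single bonds that break. 3% into the stretch of the path in which the bonds change, the electronic energy at B3LYP-D3(BJ)/def2-SVP in the gas phase stands at 29.2 kcal/mol above the minimum at the reactant end of the path; C8-C3 is 2.12 Å long (bond order 0.11), C9-C8 is 1.54 Å long (0.92), C1-C3 is 1.51 Å long (1.01).

Next, the saddle point itself. Where does the transition state lie? The transition state comes at 50% of the stretch of the path in which the bonds change. The blind forecast that the transition state would be central holds: judged by how far the bond changes have come, the transition state is central.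

How high is it? The calculation finds a barrier in electronic energy above the minimum at the reactant end of the path at B3LYP-D3(BJ)/def2-SVP in the gas phase that comes to 84.0 kcal/mol. Beside it stands a barrier in electronic energy above the minimum at the reactant end of the path at ωB97M-V/def2-TZVP//B3LYP-D3(BJ)/def2-SVP in the gas phase that comes to 89.1 kcal/mol. On the height of the saddle point, the blind forecast of 58.0 kcal/mol for the barrier in electronic energy above the minimum at the reactant end of the path at B3LYP-D3(BJ)/def2-SVP in the gas phase lies 26.0 kcal/mol under the calculated value.

Now how far each bond has come at the saddle point. C8-C3 is further along than C9-C8 at the transition state, and at the transition state, C9-C8 is less advanced than C1-C3.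

Do the bonds change together or one after the other? Along the path C9-C8 lags behind C8-C3. C8-C3 is half changed at 36% of the stretch of the path in which the bonds change, and C9-C8 is half changed at 57% of that stretch. C1-C3 is half changed at 45% of that stretch. The forecast that C9-C8 would loosen before C8-C3 formed does not hold. On the sequence of the two breaking bonds, the blind forecast that C9-C8 would change before C1-C3 along the path has the numbers leaning against it: they put C1-C3 ahead, though not by enough on every measure for a firm call.

And the shape of the whole path? The forecast that the path would run in two stages does not hold: the path runs in one stage.

Now the same three distances on the other side of the saddle point. 75% into the stretch of the path in which the bonds change, the electronic energy at B3LYP-D3(BJ)/def2-SVP in the gas phase stands at 63.9 kcal/mol above the minimum at the reactant end of the path; C8-C3 is 1.49 Å long (bond order 0.95), C9-C8 is 2.07 Å long (0.20), C1-C3 is 2.17 Å long (0.12). The point at 75% of that stretch is not the path's end: its energy stands 46.5 kcal/mol above the minimum at the product end of the path. The calculation has a reaction energy of 17.4 kcal/mol in electronic energy between the minima at the two ends of the path at B3LYP-D3(BJ)/def2-SVP in the gas phase.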